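Look at the drawn structures with me: `C1[CH2:4][C@@H](N(Cc2nccs2)S(c2ccc(Cl)cc2)(=O)=O)C(=O)NCC1.O=C1[N:9]([O:1])C(=O)c2ccccc12>>C(N(S(=O)(=O)c1ccc(cc1)Cl)[C@@H]1[CH:4]CCCNC1=O)c1nccs1.[OH:1][N:9]1C(c2c(C1=O)cccc2)=O`. On the left stands the substrate, a seven-membered lactam. Its ring carbon next to the carbonyl bears a sulfonamide nitrogen, and that nitrogen carries a thiazolylmethyl group and a chlorophenylsulfonyl group. Beside it you see the phthalimide oxyl, with its radical centre on O1, bonded to N9. On the right, the former H4 sits on O1, and C4 of the ring is a radical centre. So C4-H4 breaks and H4-O1 forms. As drawn, the step is a hydrogen atom transfer to the phthalimide N-oxyl radical.

What can you say from that alone? The forecaster saw the structures, the changing bonds, the method and what was asked, but no number. It reasoned that C4 would become a plain secondary alkyl radical with no stabilising group beside it. The forecaster thought that the withdrawing groups nearby would slightly disfavour the transition state, because an electrophilic oxyl should prefer electron-rich hydrogens. It judged that the bond to C4 should be stronger than the new hydroxyl bond, and it concluded that the step should be clearly endothermic. It assumed that contacts between the two partners would be lost as the oxyl reached C4, and that this would add a further penalty. All of this should push the barrier upward. The forecaster expected a late transition state with H4 closer to O1 than to C4. The forecaster expected a stretched C4-H4 and an H4-O1 bond that would be unfinished at the saddle point.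

How high is the barrier, then? The scale is gas-phase electronic energy, from the complex of the two partners. Behind both energies and geometries stands OrbMol v2, a neural network potential. The potential stands in for ωB97M-V/def2-TZVPD. A small network trained on related steps at the potential's target DFT level corrected the electronic energies. For this step the calculation arrives at a barrier of 28.3 kcal/mol. The blind guess of 21.0 kcal/mol for the barrier lay 7.3 kcal/mol too low. And the step as a whole? Setting the two sides against each other, you get an energy change of 20.2 kcal/mol between the path's two minima, where the products lie together as one complex. The start is one located arrangement of the partners, in one conformer, which need not be the lowest.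

Now the geometry. Take the bond inside the oxyl: for N9-O1 you find N9-O1 measuring 1.25 Å at the reactant end, an N9-O1 distance of 1.33 Å at the transition state and an N9-O1 distance of 1.37 Å at the path's end.

What of the bond that breaks? Here you read a C4-H4 distance of 1.09 Å at the path's reactant end and a C4-H4 distance of 1.35 Å in the transition structure. The guess of 1.33 Å for C4-H4 proved 0.02 Å too short.

And the bond that forms? The optimised structures give H4-O1 measuring 0.98 Å at the product end and an H4-O1 distance of 1.19 Å in the transition state. The guess of 1.20 Å for H4-O1 was 0.01 Å too long. Zero-point energy is left out of the electronic energies, and a hydrogen moves in this step.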